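`C[C-:6](C)/[NH+:5]=[N:3]\N.O[CH3:7]`

Which bonds have to be made and broken, C6-C7, N3-H7 and C7-H7, in this step: `C[C-:6](C)/[NH+:5]=[N:3]\N.O[CH3:7]>>C[C:6](C)([NH:5][NH:3]N)[CH2:7]O`?

What changes in this step is this: a carbon-carbon bond forms, a hydrogen-nitrogen bond forms, a carbon-hydrogen bond breaks and a nitrogen-nitrogen double bond becomes a single bond; the class of this step holds steps that start from two molecules, taken from a public data set and computed anew, that share one pattern of such changes with it. For the class it counts which bonds change and which of them share an atom, nothing else in the molecules; no member has more than 9 non-hydrogen atoms.

Take the molecules one at a time and keep your eye on the labels. What do you see in `C[C-:6](C)/[NH+:5]=[N:3]\N`? C6 carries two methyl groups and a formal negative charge, and a single bond joins it to N5. N5 carries one hydrogen and a formal positive charge, and a double bond joins it to N3. N3 carries an amino group and no hydrogen. And the partner, `O[CH3:7]`? That is methanol: C7 carries a hydroxyl group and three hydrogens, and H7 is the one of those three that moves.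

Where do the changes sit? C6-C7 forms between the two molecules, joining the charged carbon of the one to the carbon of the other. C7-H7 breaks, and N3-H7 forms. Which atoms do these bonds share? C6-C7 and C7-H7 share C7, while C7-H7 and N3-H7 share H7.

What is new in `C[C:6](C)([CH2:7]O)[NH:5][NH:3]N`? It has no formal charges. C6 now bears two methyl groups, N5 and C7; C7 bears C6, the hydroxyl group and two hydrogens; N5 bears C6, one hydrogen and a single bond to N3; N3 bears N5, the amino group and the former H7.

The two barriers told here count from the separated molecules; in this class two molecules meet at the saddle point; all at B3LYP-D3(BJ)/def2-SVP, geometries and harmonic frequencies too, as ideal gases at 298.15 K and 1 atm each. Three terms lead from the electronic barrier to the free energy of activation: zero-point energy, thermal enthalpy, and minus the temperature times the entropy, each as a change. +11.4 kcal/mol: that is the correction of this step, whose barrier is 33.1 kcal/mol in electronic energy and 44.5 kcal/mol in free energy. Taken alone the entropy term amounts to +13.3 kcal/mol; joining two freely moving molecules into one unit at the saddle point trades translation and rotation for vibration. The class is counted over 36 steps: their median correction is +9.2 kcal/mol, and four in five of them fall between +8.4 kcal/mol and +10.7 kcal/mol; the step told here lies over that range. A margin of 1.5 kcal/mol around the electronic barrier plus 9.2 kcal/mol took in at least four in five of these steps: keep it for a further step. Here: 42.3 kcal/mol by the sum, 44.5 kcal/mol by the calculation: 2.2 kcal/mol apart, outside the margin.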